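`C[C:7](=[O:6])[C:2](C1OCCO1)=[C:9]=[O:1].C[C:4]#[C:5]C`

Two new bonds have to be made, O6-C4 and C9-C5, in this reaction: `C[C:7](=[O:6])[C:2](C1OCCO1)=[C:9]=[O:1].C[C:4]#[C:5]C>>C[c:7]1[o:6][c:4](C)[c:5](C)[c:9](=[O:1])[c:2]1C1OCCO1`. Nothing is cut outright as drawn, and every other change is a change of bond order. O6-C7 drops to a single bond. C7-C2 rises to a double bond. C2-C9 drops to a single bond. C4-C5 drops from a triple to a double bond.

Now take the two partners in turn. One is a ketene: C9 stands between C2 and O1, doubly bonded to both. C2 carries a dioxolane ring, a five-membered ring with two oxygens, and also an acetyl group, made up of C7, O6 and a methyl group. Read along the chain, O6, C7, C2 and C9 make four atoms in a row, with a double bond at each end of the row. The other partner is a small symmetric alkyne, with a methyl group on each of C4 and C5. Its two carbons supply the missing atoms of the ring: O6 takes one of them and C9 takes the other.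

The product ring as drawn has six atoms: O6, C4, C5, C9, C2 and C7. It is a pyranone, with O1 as the carbonyl oxygen on C9, methyl groups on C7, C4 and C5, and the dioxolane ring still in place on C2. Each ring atom ends up with the bonds it needs: O6 has two single bonds, to C7 and C4, and C7 has its double bond to C2. All of this happens in one step, across one saddle point. The question now is how high that saddle point stands.

No structure was relaxed in a solvent: each number there rests on single points at the gas-phase geometries and is set against the gas phase; energies are electronic, at B3LYP-D3(BJ)/def2-SVP, the barrier counted from the complex of the two partners; 0.5 kcal/mol or less counts as about the same. The calculation finds a barrier of 23.3 kcal/mol in the gas phase for this step. Acetonitrile lowers the barrier by 0.4 kcal/mol in the conductor-like model and raises it by 0.6 kcal/mol in SMD: the first counts as about the same as in the gas phase. Toluene lowers the barrier by 0.2 kcal/mol in the conductor-like model and raises it by 0.4 kcal/mol in SMD: both count as about the same as in the gas phase. In the conductor-like model the barrier comes out about the same in acetonitrile and in toluene: 0.2 kcal/mol apart. Charges are IAO charges. The labelled atoms are O1, C2, C7, O6 and C9 of the ketene and C4 and C5 of the alkyne, and at them O6-C4 and C9-C5 form, and C7-C2, O6-C7, C2-C9 and C4-C5 change their bond order, while C9-O1, drawn as a double bond on both sides, changes only in its computed order. Signs aside, the labelled atoms bear about as much charge at the transition state as at the reactant end of the path. Of every 100 steps computed alike whose labelled atoms bear about as much charge, signs aside, at the transition state, acetonitrile in the conductor-like model lowers the barrier in 46, leaves it about the same in 36 and raises it in 18: this step is one of the 36 with about the same barrier; in SMD acetonitrile raises this step's barrier.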